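Which bonds are lost and which are new in the step `O=[S:4]1(=O)[CH2:5][C:2](c2ccccc2)=[C:6](C(F)(F)F)[CH2:7]1>>O=[S:4]=O.FC(F)(F)[C:6]([C:2](c1ccccc1)=[CH2:5])=[CH2:7]`, and how does this step stand within its class?

S4 carries two doubly bonded oxygen atoms and is joined to C5 and C7, both methylene carbons. Next to C5 stands C2, which bears a phenyl group; next to C7 stands C6, which bears a trifluoromethyl group; and C2 and C6 are joined by a double bond. As drawn, from left to right, this step is a cheletropic loss of sulfur dioxide from a 3-sulfolene to a diene.

The left side is one molecule, `O=S1(=O)CC(c2ccccc2)=C(C(F)(F)F)C1`, with a five-membered ring of one sulfur atom and four carbon atoms. The right side is two separate molecules: sulfur dioxide, `O=S=O`, and the diene `C=C(C(=C)C(F)(F)F)c1ccccc1`. No atom carries a formal charge on either side.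

Two bonds break, C5-S4 and C7-S4, and both belong to the same sulfur atom. S4 then has bonds to its two oxygen atoms alone. No pair of atoms that stood unbonded on the left is bonded on the right. The new double bonds lie between atoms that were already neighbours: C5-C2 rises to a double bond, and C6-C7 rises to a double bond. C2-C6 drops to a single bond. The ring is gone, and the carbon skeleton of the diene is an open chain of four carbons, running C5, C2, C6, C7, with C5 and C7 as its methylene ends.

By reaction energy is meant the difference between the separate, relaxed molecules of the two sides; the geometries come from B3LYP-D3(BJ)/def2-SVP and stay the same at both levels; all energies are electronic energies in the gas phase. The reaction energy of this step is 15.6 kcal/mol at M06-2X/def2-TZVP, 16.7 kcal/mol at ωB97M-V/def2-TZVP; the shift is +1.1 kcal/mol. For this class (493 counted steps), the median shift is +0.8 kcal/mol and eight of ten fall between +0.4 kcal/mol and +1.5 kcal/mol; this step is among those counted and lies inside that span. As to a further step of the class, its reaction energy at M06-2X/def2-TZVP plus 0.8 kcal/mol stands for the one at ωB97M-V/def2-TZVP; the margin is 0.7 kcal/mol (how far the span above reaches from its median); that margin is on the change of level alone. Worked on this step, 15.6 kcal/mol plus 0.8 kcal/mol makes 16.4 kcal/mol; the value computed at ωB97M-V/def2-TZVP is 16.7 kcal/mol; the difference, 0.3 kcal/mol, is inside the margin.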